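`O=[C:6]([CH:4]=[N+:1]=[N-:5])[CH2:3]C1OCCO1>>[N:5]#[N:1].O=[C:6]=[CH:4][CH2:3]C1OCCO1`

`COC(=O)O[CH2:3][C:6](=O)[CH:4]=[N+:1]=[N-:5]>>COC(=O)O[CH2:3][CH:4]=[C:6]=O.[N:1]#[N:5]`

Read from left to right, both reactions drawn here are of one class: each is a Wolff rearrangement.

The single change between the two structures is the group on C3. The 1,3-dioxolan-2-yl member carries there a dioxolane ring, attached through the ring carbon that stands between its two oxygen atoms; the methoxycarbonyloxy member carries a carbonate unit, attached through an oxygen atom and ending in a methoxy group. The dioxolane ring has five atoms. The rest of the drawing is common to both members. Each reactant is a diazo ketone: C6 is the carbonyl carbon, C4 the diazo carbon with its one hydrogen, N1 the nitrogen bonded to C4, N5 the terminal nitrogen, and C3 a methylene carbon bonded to C6. Two bonds break and one forms: C4-N1 and C3-C6 break, and C3-C4 forms. C3 thus passes from C6 to C4, carrying the group with it, and C6-C4 rises to a double bond and N1-N5 to a triple bond. The changed group therefore sits directly on the migrating carbon, an atom that loses one bond and gains another. The products are dinitrogen, made of N1 and N5, and a ketene in which C6 bears the oxygen atom and is doubly bonded to C4, while C4 bears C3 with its group.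

All barriers here are electronic energies in the gas phase; the zero of both barriers is the reactant at its lowest located minimum; two barriers that lie 1.0 kcal/mol or less apart count as too close to call; one set of geometries, from B3LYP-D3(BJ)/def2-SVP, serves both levels.

The 1,3-dioxolan-2-yl member's barrier stands at 44.4 kcal/mol and the methoxycarbonyloxy member's at 45.8 kcal/mol at B3LYP-D3(BJ)/def2-SVP; the gap is 1.4 kcal/mol, and the lower barrier is the 1,3-dioxolan-2-yl member's.

For the 1,3-dioxolan-2-yl member the barrier at B3LYP-D3(BJ)/def2-TZVP is 38.0 kcal/mol, for the methoxycarbonyloxy member it is 40.6 kcal/mol, a gap of 2.6 kcal/mol with the 1,3-dioxolan-2-yl member as the lower.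

The barriers move by -6.4 kcal/mol for the 1,3-dioxolan-2-yl member and by -5.2 kcal/mol for the methoxycarbonyloxy member between B3LYP-D3(BJ)/def2-SVP and B3LYP-D3(BJ)/def2-TZVP; the gap between the two, counted as the methoxycarbonyloxy member's barrier less the 1,3-dioxolan-2-yl member's, changes from +1.4 kcal/mol to +2.6 kcal/mol, by 1.2 kcal/mol.

Among 135 counted pairs that 108 reactions of the class form, barriers move by 5.9 kcal/mol in the median, gaps by 0.6 kcal/mol, each taken without its sign; in eight of ten pairs the gap moves by 1.1 kcal/mol at most; 64 of the pairs have a gap that is called at B3LYP-D3(BJ)/def2-SVP: at B3LYP-D3(BJ)/def2-TZVP the order is kept in 52 of these, turned round in none and too close to call in 12; the count holds this pair too.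

As for a further pair of this class, what the gap is at B3LYP-D3(BJ)/def2-SVP serves as the estimate at B3LYP-D3(BJ)/def2-TZVP, and 1.1 kcal/mol is what eight of ten keep within; a single barrier is another matter: its median move, 5.9 kcal/mol, is at least twice the gap's, 0.6 kcal/mol; how true either level is lies outside these numbers.

The gap of this pair moves by 1.2 kcal/mol, which lies beyond the 1.1 kcal/mol of eight in ten; the pair's order holds: the 1,3-dioxolan-2-yl member has the lower barrier at B3LYP-D3(BJ)/def2-SVP and at B3LYP-D3(BJ)/def2-TZVP.

How often such an estimate holds was counted on some computed cases of the class; for further cases it may hold less often.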